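The bonds to make and break come straight off the drawing: `COC(=O)[C:1](C(=O)OC)=[N+:5]=[N-:6].COC(=O)C[C:2]#[CH:7]>>COC(=O)C[C:2]1=[CH:7][C:1](C(=O)OC)(C(=O)OC)[N:5]=[N:6]1`. C1-C7 forms and N6-C2 forms, and these two new bonds tie the two molecules into one ring. No atom leaves and nothing falls off, so every atom of both starting materials turns up in the product. C1-N5 drops to a single bond. C7-C2 starts as the triple bond of the alkyne and is drawn as a double bond in the ring.

On the diazo side, C1 carries two ester groups and is double-bonded to N5, and N5 is double-bonded to N6 at the outer end of the chain, with a formal plus charge on N5 and a formal minus charge on N6. On the alkyne side, C7 is the terminal carbon and holds a hydrogen, while C2 carries a methylene group that leads on to a third ester group. Neither formal charge remains in the drawn product. In that product a five-membered ring holds both nitrogens next to each other. C1 is bonded to C7 and N5 and keeps both ester groups. C7 keeps its hydrogen, and C2 is bonded to N6 and keeps the side chain with its ester.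

The step drawn here, read from left to right, is a 1,3-dipolar cycloaddition of a diazo compound to an alkyne.

The drawing stops at the structures; the height of the barrier and the shape of the path have to come from the calculation. Two conventions hold from here on: unless the sentence names something else, read every energy as electronic energy at B3LYP-D3(BJ)/def2-SVP in the gas phase and every barrier as measured from the complex of the two partners. The charges are IAO charges and the bond orders are of Wiberg's kind, in the IAO basis.

Where on the path does the transition state lie? The transition state lies at 37% of the stretch of the path in which the bonds change. How high does it stand? The calculation gives a barrier that comes to 27.4 kcal/mol above the complex of the two partners, in electronic energy at B3LYP-D3(BJ)/def2-SVP in the gas phase. Right beside it stands a barrier that comes to 29.3 kcal/mol above the complex of the two partners, in electronic energy at ωB97M-V/def2-TZVP//B3LYP-D3(BJ)/def2-SVP in the gas phase. How far have the two forming bonds come at that point? The two forming bonds have made 32% of their change in bond order at the transition state, on average: by that measure (under 40% early, over 60% late) it is early; where it lies on the way, in per cent of the stretch, is another measure. The path runs in one stage.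

What lengths and bond orders do C1-C7 and N6-C2 reach beyond the top? Once 49% of the stretch of the path in which the bonds change lies behind, the electronic energy at B3LYP-D3(BJ)/def2-SVP in the gas phase has come to 24.6 kcal/mol above the complex of the two partners; C1-C7 measures 2.03 Å (bond order 0.52), N6-C2 measures 2.04 Å (0.50). What do the same two bonds show further along the stretch? Once 96% of that stretch lies behind, the energy has come to -17.4 kcal/mol; C1-C7 measures 1.57 Å (bond order 0.95), N6-C2 measures 1.53 Å (0.98).

At 96% of that stretch the path is not yet at its end: the energy there lies 10.9 kcal/mol above the minimum at the product end of the path. For the whole step, the calculation gives a -28.3 kcal/mol reaction energy between the minima at the two ends of the path, in electronic energy at B3LYP-D3(BJ)/def2-SVP in the gas phase.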